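`CC(C)(C)[CH:9]=[N+:3]=[N-:8].CO[C:6]#[CH:7]`

Five atoms form the ring in which the bonds change: C9, N3 and N8 from the diazo compound, and C6 and C7 from the alkyne. The reaction as drawn is `CC(C)(C)[CH:9]=[N+:3]=[N-:8].CO[C:6]#[CH:7]>>CO[C:6]1=[CH:7][N:8]=[N:3][C@@H:9]1C(C)(C)C`. The step drawn here, read from left to right, is a 1,3-dipolar cycloaddition of a diazo compound to an alkyne. The diazo compound, `CC(C)(C)[CH:9]=[N+:3]=[N-:8]`, holds a chain of three atoms: C9 carries a tert-butyl group and one hydrogen and is doubly bonded to N3, N3 bears the formal positive charge, and N8 at the end of the chain bears the formal negative charge. The alkyne, `[CH:7]#[C:6]OC`, has C6 and C7 joined by a triple bond; C6 carries the methoxy group through its oxygen, and C7 carries the terminal hydrogen. In the product, `CO[C:6]1=[CH:7][N:8]=[N:3][C@@H:9]1C(C)(C)C`, the same five atoms are closed into a ring. Two bonds form: C9-C6 and N8-C7. As drawn, C9-N3 drops to a single bond, and C9 keeps its tert-butyl group and its hydrogen. The product has a double bond between C6 and C7, with the methoxy group still on C6 and the hydrogen still on C7, and a double bond between the two nitrogens, N3 and N8. It carries no formal charges. The drawing leaves open where the transition state lies on the path and how high it stands in energy.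

Unless something else is named, an energy here is an electronic energy at B3LYP-D3(BJ)/def2-SVP in the gas phase and a barrier is counted from the complex of the two partners. Charges are IAO charges and bond orders are Wiberg bond orders in the IAO basis. Along the path the bonds change in one stage. The pairs to watch are C9 with C6 and N8 with C7: once 2% of the stretch of the path in which the bonds change lies behind, the electronic energy at B3LYP-D3(BJ)/def2-SVP in the gas phase has come to 8.3 kcal/mol above the complex of the two partners; C9-C6 measures 2.58 Å (bond order 0.07), N8-C7 measures 2.69 Å (0.05). Where does the transition state lie? 30% of the stretch of the path in which the bonds change lies before the transition state. Judged by how far the bond changes have come at the transition state, 24% on average (under 40% early, over 60% late), the transition state is early; the per cent of the stretch says where it lies on the way, which is another measure. What do C9-C6 and N8-C7 measure there? Once 30% of the stretch of the path in which the bonds change lies behind, the electronic energy at B3LYP-D3(BJ)/def2-SVP in the gas phase has come to 13.9 kcal/mol above the complex of the two partners; C9-C6 measures 2.25 Å (bond order 0.29), N8-C7 measures 2.42 Å (0.22). How high is the transition state? The calculation gives a barrier that comes to 13.9 kcal/mol above the complex of the two partners, in electronic energy at B3LYP-D3(BJ)/def2-SVP in the gas phase. Beside it stands a barrier that comes to 15.8 kcal/mol above the complex of the two partners, in electronic energy at ωB97M-V/def2-TZVP//B3LYP-D3(BJ)/def2-SVP in the gas phase. Then C9 with C6 and N8 with C7 are the atoms to look at again: once 96% of the stretch of the path in which the bonds change lies behind, the electronic energy at B3LYP-D3(BJ)/def2-SVP in the gas phase has come to 48.9 kcal/mol below the complex of the two partners; C9-C6 measures 1.56 Å (bond order 0.96), N8-C7 measures 1.57 Å (1.01). The path goes on beyond the point at 96% of that stretch: the energy there is still 13.0 kcal/mol above the minimum at the product end of the path. The step has a -61.9 kcal/mol reaction energy between the minima at the two ends of the path, in electronic energy at B3LYP-D3(BJ)/def2-SVP in the gas phase.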